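`[H]/[O+]=[N:6]/[N:9]([C-:2]=C)[CH2:5]C`

Let us put the bonds on the board. C5-C2 forms, and C5-N9 breaks. Those are the only bonds that form or break outright, and we write the reaction out with its labels: `[H]/[O+]=[N:6]/[N:9]([C-:2]=C)[CH2:5]C>>C=[C:2](/[N:9]=[N:6]/O)[CH2:5]C`.

Now we read the reactant, `[H]/[O+]=[N:6]/[N:9]([C-:2]=C)[CH2:5]C`. N9 carries three groups: the ethyl group through its methylene carbon C5, the vinyl carbon C2, and the nitrogen N6. C2 is drawn with a formal negative charge and is doubly bonded to a terminal methylene. N6 is doubly bonded to an oxygen that bears a hydrogen and a formal positive charge. In the product, `C=[C:2](/[N:9]=[N:6]/O)[CH2:5]C`, the ethyl group stands on C2, the formal charges are gone, the oxygen is a plain hydroxyl group, and N9 is drawn doubly bonded to N6. C5 and C2 are both attached to N9 in the reactant, so the ethyl group moves from an atom to its direct neighbour.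

We have three questions on the board. Where on the path does the transition state lie? What do the two bonds at C5 look like there? And do these two bonds change together or one after the other?

We need conventions to talk about this. For the bonding, the bond orders are of Wiberg's kind, in the IAO basis and the charges are IAO charges. For the energies, unless something else is named, an energy here is an electronic energy at B3LYP-D3(BJ)/def2-SVP in the gas phase, and a barrier is counted from the minimum at the reactant end of the path.

We walk from the reactant end and stop at the top of the profile, with our eyes on C5 and its two partners, N9 and C2. In the calculation, 42% into the stretch of the path in which the bonds change, the electronic energy at B3LYP-D3(BJ)/def2-SVP in the gas phase stands at 38.6 kcal/mol above the minimum at the reactant end of the path; C5-C2 is 2.34 Å long (bond order 0.29), C5-N9 is 2.06 Å long (0.34). This point is the saddle point itself: the transition state comes at 42% of the stretch of the path in which the bonds change.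

How high is the climb, then? The path's own top corresponds to a 38.6 kcal/mol barrier in electronic energy above the minimum at the reactant end of the path at B3LYP-D3(BJ)/def2-SVP in the gas phase. On the same geometries, the second level yields a 39.8 kcal/mol barrier in electronic energy above the minimum at the reactant end of the path at ωB97M-V/def2-TZVP//B3LYP-D3(BJ)/def2-SVP in the gas phase.

We go on beyond the top, toward the product end. What we want to see next is what remains between C5 and N9, and what C5 has found at C2. Here the computed path shows that 77% into the stretch of the path in which the bonds change, the electronic energy at B3LYP-D3(BJ)/def2-SVP in the gas phase stands at 9.5 kcal/mol above the minimum at the reactant end of the path; C5-C2 is 2.01 Å long (bond order 0.76), C5-N9 is 2.26 Å long (0.05).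

That leaves the question of sequence for the two bonds at the migrating carbon. As for that, along the path C5-C2 lags behind C5-N9.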